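Which bonds have to be made and broken in `C[N:4]=[N+:2]=[N-:9].CCS(=O)(=O)[C:1]#[N:3]>>CCS(=O)(=O)[c:1]1[n:4](C)[n:2][n:9][n:3]1`, and how high is the barrier of this step?

As drawn, from left to right, this step is a 1,3-dipolar cycloaddition of an organic azide to a cyano group.

The two bonds to be made are N4-C1 and N9-N3, and no bond is broken. The azide `C[N:4]=[N+:2]=[N-:9]` is methyl azide, a chain of three nitrogen atoms: N4 carries the methyl group and is double-bonded to N2, which carries the formal positive charge, and N2 is double-bonded to the terminal N9, which carries the formal negative charge. The second molecule, `CCS(=O)(=O)[C:1]#[N:3]`, is ethanesulfonyl cyanide: C1 is triple-bonded to the terminal N3 and singly bonded to the sulfur of an ethylsulfonyl group, and that sulfur also bears two oxygen atoms and the ethyl group. The pairing as drawn puts the methyl-bearing N4 on the sulfonyl-bearing C1 and the terminal N9 on N3. New in `CCS(=O)(=O)[c:1]1[n:3][n:9][n:2][n:4]1C` is a five-membered ring of one carbon and four nitrogen atoms, in which C1 bears the ethylsulfonyl group and the neighbouring N4 bears the methyl group. C1-N3, drawn triple in the cyanide, and N2-N4 and N2-N9, drawn double in the azide, are now ring bonds, and the formal charges on N2 and N9 are gone.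

Both barriers start from the separated molecules; B3LYP-D3(BJ)/def2-SVP is the level of geometries, harmonic frequencies and energies alike; the gases are ideal, 1 atm each, 298.15 K; in this class two molecules meet at the saddle point. The Gibbs free energy of activation is the electronic barrier plus the changes in zero-point energy and thermal enthalpy, plus the entropy term, which is minus the temperature times the change in entropy. On this step a correction of +13.7 kcal/mol links the electronic barrier, 6.2 kcal/mol, to the barrier in free energy, 19.9 kcal/mol. Taken alone the entropy term amounts to +13.1 kcal/mol; joining two freely moving molecules into one unit at the saddle point trades translation and rotation for vibration. +13.6 kcal/mol is the median correction over 31 of the class's steps, and +12.8 kcal/mol to +14.3 kcal/mol holds four in five of them; the step told here lies inside that range. Once 13.6 kcal/mol was added, the electronic barrier came within the margin, 0.8 kcal/mol, of the barrier in free energy in at least four of five counted steps; estimate a further step likewise. Tried on this step: 6.2 kcal/mol and 13.6 kcal/mol add up to 19.8 kcal/mol; the calculation gives 19.9 kcal/mol: 0.1 kcal/mol off, inside the margin. B3LYP-D3(BJ)/def2-SVP puts this step's electronic barrier too low: on the same geometries ωB97M-V/def2-TZVP gives 14.3 kcal/mol.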